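`CCC[C:6]#[N+:1][S-:2].C[C:4](C)=[CH2:5]>>CCC[C:6]1=[N:1][S:2][CH2:5][C:4]1(C)C`

`CCC[C:6]#[N+:1][S-:2].C[C:4](C=O)=[CH2:5]>>CCC[C:6]1=[N:1][S:2][CH2:5][C@@:4]1(C)C=O`

The pair shown is made of two reactions of a single class: from left to right as drawn, a 1,3-dipolar cycloaddition of a nitrile sulfide to an alkene each time.

The nitrile sulfide on the left-hand side is the same in both: `CCC[C:6]#[N+:1][S-:2]`, with a propyl chain on C6, a triple bond from C6 to N1, and S2 at the end, carrying a formal minus charge against the formal plus charge on N1. Its partner is an alkene whose methylene carbon C5 is double-bonded to C4. In the methyl member that alkene is `[CH2:5]=[C:4](C)C`, and in the formyl member it is `[CH2:5]=[C:4](C)C=O`. The right-hand side is a single molecule each time: `CCC[C:6]1=[N:1][S:2][CH2:5][C:4]1(C)C` for the methyl member and `CCC[C:6]1=[N:1][S:2][CH2:5][C@@:4]1(C)C=O` for the formyl member. Each of these is a five-membered ring with nitrogen and sulfur bonded to each other. Two bonds form in both members, C6-C4 and S2-C5. C6-N1 drops to a double bond, C4-C5 drops to a single bond, and the formal charges on N1 and S2 are gone. The one group that differs sits on C4: a methyl group in the methyl member, a formyl group in the formyl member. On both sides it is attached directly to C4, an atom whose bonds change: on the left an alkene carbon, on the right a ring carbon bonded to C6 and C5.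

Reaction energies are ranked with their signs, the more negative being the lower, and not ranked at 1.0 kcal/mol or less apart; what is compared throughout is the reaction energy at B3LYP-D3(BJ)/def2-SVP in the gas phase; for both members the reaction energy is taken between the separate, relaxed molecules of the two sides, right-hand side less left-hand side; the structures of reactants and products were optimised once, at B3LYP-D3(BJ)/def2-SVP, and their harmonic frequencies come from that level too; the conditions behind a free energy are an ideal gas at 1 atm for each molecule, and 298.15 K; both reactions join two molecules into one; the entropy lost with the free motion of two molecules enters only the free energy, with a plus sign.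

The methyl member's reaction energy in electronic energy amounts to -41.4 kcal/mol, the formyl member's to -37.2 kcal/mol; the difference comes to 4.2 kcal/mol, and the lower value belongs to the methyl member.

Taken in free energy, the reaction energy is -23.7 kcal/mol in the methyl member's case and -20.0 kcal/mol in the formyl member's; the two differ by 3.7 kcal/mol, with the methyl member the lower.

On paper, the formyl member's reaction forwards and the methyl member's backwards add up to an exchange, whose energy is the formyl member's reaction energy less the methyl member's.

The methyl member's reaction energy shifts by +17.7 kcal/mol between electronic energy and free energy; the formyl member's shifts by +17.2 kcal/mol; that takes the difference from +4.2 kcal/mol to +3.7 kcal/mol: a change of 0.5 kcal/mol.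

Within the class (1,131 counted pairs from 621 reactions), the median sizes are 17.4 kcal/mol for the shift of a reaction energy and 0.7 kcal/mol for the change of a difference; in eight pairs out of ten the change stays at 1.4 kcal/mol or less; a lower member is named in electronic energy in 879 pairs; in free energy that member stays lower in 802, gives way in none, and the call is too close in 77; this pair is part of that count.

On a further pair from this class, take the difference in free energy to be its value in electronic energy: within 1.4 kcal/mol of that value eight times out of ten; in 802 of the 879 ranked pairs the lower member stays the same; the 0.7 kcal/mol of a difference compares with 17.4 kcal/mol for a reaction energy on its own: at least double; agreement between the two settings is counted; the accuracy of the harmonic treatment is a separate matter.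

The rule, applied to this pair, misses by 0.5 kcal/mol, within the 1.4 kcal/mol allowed; in electronic energy as in free energy, the lower reaction energy belongs to the methyl member.

How often such an estimate holds was counted on some computed cases of the class; for further cases it may hold less often.

B3LYP-D3(BJ)/def2-SVP puts the electronic reaction energies too high: on the same geometries ωB97M-V/def2-TZVP gives -48.7 kcal/mol for the methyl member and -44.6 kcal/mol for the formyl member.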